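I start at the reactant end, with both partners as drawn. Here is the reaction: `C[N+:8](=[CH2:5])[N-:9]C(=O)c1ccccc1.OC[C:7]#[CH:3]>>C[N:8]1[CH2:5][CH:3]=[C:7](CO)[N:9]1C(=O)c1ccccc1`. As drawn, from left to right, this step is a 1,3-dipolar cycloaddition of an azomethine imine to an alkyne.

I read the left partner atom by atom. N8 carries the positive charge, a methyl group and a double bond to the methylene carbon C5. N9 is bonded to N8, carries the negative charge and bears the benzoyl group. That gives me three atoms in a row: C5, N8, N9. Now the right partner. C3 and C7 are joined by a triple bond. C3 holds a hydrogen, and C7 holds the hydroxymethyl group.

Next, the product side. The product holds a five-membered ring with two neighbouring nitrogens. I walk round it: N8, C5, C3, C7, N9, and back to N8. Two bonds form: C5-C3 and N9-C7. C5-N8 drops to a single bond. C3-C7 stands as a double bond in the product. The methyl group stays on N8, the benzoyl group on N9, the hydroxymethyl group on C7.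

Two things stay open for me: where the transition state lies, and whether the two new bonds change together or one after the other.

I want my terms fixed before I touch a number. Here the level is B3LYP-D3(BJ)/def2-SVP in the gas phase, energies are told in electronic energy and a barrier is measured from the complex of the two partners, save where something else is named. By bond order is meant the Wiberg bond order in the IAO basis, by charge the IAO charge.

I begin with two distances, C5 to C3 and N9 to C7. 1% of the way along the stretch of the path in which the bonds change, the electronic energy at B3LYP-D3(BJ)/def2-SVP in the gas phase lies 7.2 kcal/mol above the complex of the two partners; C5-C3 measures 2.53 Å (bond order 0.08), N9-C7 measures 2.80 Å (0.04).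

Where does the transition state lie? The transition state comes at 20% of the stretch of the path in which the bonds change.

The climb to it comes out as a barrier of 14.5 kcal/mol above the complex of the two partners, in electronic energy at B3LYP-D3(BJ)/def2-SVP in the gas phase. The same saddle point also carries a barrier of 16.8 kcal/mol above the complex of the two partners, in electronic energy at ωB97M-V/def2-TZVP//B3LYP-D3(BJ)/def2-SVP in the gas phase.

How far have the two forming bonds moved in bond order at that saddle point? At the transition state the two forming bonds stand, on average, at 28% of their change in bond order; under 40% counts as early and over 60% as late, so it is early; the per cent of the stretch measures something else, the place on the way.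

I move on along the path and check C5-C3 and N9-C7 again. 25% of the way along the stretch of the path in which the bonds change, the electronic energy at B3LYP-D3(BJ)/def2-SVP in the gas phase lies 13.3 kcal/mol above the complex of the two partners; C5-C3 measures 1.89 Å (bond order 0.58), N9-C7 measures 2.53 Å (0.23). From the point at 25% of that stretch the energy has 54.2 kcal/mol yet to fall to the minimum at the product end of the path. The calculation gives a reaction energy that comes to -40.9 kcal/mol between the minima at the two ends of the path, in electronic energy at B3LYP-D3(BJ)/def2-SVP in the gas phase.

Do C5-C3 and N9-C7 change together or one after the other? Along the path N9-C7 lags behind C5-C3.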